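`COC(=O)c1ccc(/[CH:2]=[CH:3]/[CH2:8][SiH3:6])cc1`

The bond Si6-C2 has to be made and the bond Si6-C8 has to be broken in `COC(=O)c1ccc(/[CH:2]=[CH:3]/[CH2:8][SiH3:6])cc1>>COC(=O)c1ccc([C@H:2]([CH:3]=[CH2:8])[SiH3:6])cc1`. The step drawn here, read from left to right, is a 1,3-silyl shift of an allylsilane.

The reactant, `COC(=O)c1ccc(/[CH:2]=[CH:3]/[CH2:8][SiH3:6])cc1`, is a methyl benzoate whose ring bears, para to the ester group, a chain of three carbons ending in a silyl group. C2 is the chain atom joined to the ring. It carries one hydrogen and is double-bonded to C3, which also carries one hydrogen. This double bond is drawn trans: the ring on C2 and C8 on C3 stand on opposite sides of it. C8 is a methylene carbon, bonded to C3 and to Si6. Si6 carries three hydrogens and no other substituent. The reactant has no stereocentre.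

Reactant and product are isomers. Si6 is bonded to C8 on the left of the arrow and to C2 on the right, and it keeps its three hydrogens. The three carbons stay connected in the same sequence, with C3 as the middle atom, and each keeps its hydrogens. What alters in the chain is the position of the double bond: C8-C3 rises to a double bond, and C3-C2 drops to a single bond. The ring and the ester group are drawn the same on both sides, and their para relation stands.

New in the product, `[CH2:8]=[CH:3][C@H:2]([SiH3:6])c1ccc(C(=O)OC)cc1`, is a terminal vinyl group ending in C8, and C2 is now a saturated carbon bearing hydrogen, the silyl group, the aryl ring and that vinyl group, drawn with one defined configuration.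

B3LYP-D3(BJ)/def2-SVP, gas phase, for energies, geometries and harmonic frequencies alike; in this class one molecule passes through the saddle point, and both barriers count from the reactant at its lowest located minimum. Added here is the change in zero-point energy, the energy that a molecule's vibrations keep even at absolute zero. A correction of -1.0 kcal/mol leads from 47.2 kcal/mol in electronic energy to 46.2 kcal/mol with zero-point energy. 145 reactions of the class are counted: their median correction is -1.1 kcal/mol, and four of five run from -1.3 kcal/mol to -0.9 kcal/mol. A margin of 0.2 kcal/mol around the electronic barrier less 1.1 kcal/mol took in at least four in five of these reactions: keep it for a further reaction. Here: 46.1 kcal/mol with the median correction, 46.2 kcal/mol by the calculation: 0.1 kcal/mol apart, inside the margin.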